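`CO[B:3](OC)[CH2:9][CH:4]=[CH2:5].CC[CH:7]=[O:1]`

The boron atom B3 in `CO[B:3](OC)[CH2:9][CH:4]=[CH2:5]` carries two methoxy groups and one carbon substituent, the methylene carbon C9. C9 is joined to C4, and C4 is joined by a double bond to the terminal methylene carbon C5, which bears only its two hydrogens. The partner is `CC[CH:7]=[O:1]`: its carbonyl carbon C7 bears one hydrogen and an ethyl group and is joined by a double bond to O1. The product as drawn is `CC[C@H:7]([CH2:5][CH:4]=[CH2:9])[O:1][B:3](OC)OC`. The step drawn here, read from left to right, is an allylboration of an aldehyde.

Two bonds form and one breaks. On the boron side, the C9-B3 bond breaks and the B3-O1 bond forms, so boron leaves the carbon chain and ends up on the carbonyl oxygen. On the carbon side, the far end of the three-carbon chain, C5, joins the carbonyl carbon, and C5-C7 is the new carbon-carbon bond. The double bond inside the chain changes place: C5-C4 drops to a single bond, and C4-C9 rises to a double bond. The carbonyl bond O1-C7 drops to a single bond. At the saddle point, the reacting atoms B3, O1, C7, C5, C4 and C9 form a ring of six atoms, in the shape of a boat. The methoxy groups remain on B3 and the ethyl group remains on C7 throughout. In the product, B3 bears three oxygens, and C7 bears four different groups: hydrogen, ethyl, O1 and C5. It is drawn with a defined configuration, and C9 is now a terminal methylene carbon.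

Geometries from B3LYP-D3(BJ)/def2-SVP; on them electronic energies in the gas phase, barriers from the separated molecules. This step's barrier reads 7.0 kcal/mol at B3LYP-D3(BJ)/def2-SVP and 12.4 kcal/mol at ωB97M-V/def2-TZVP, a move by +5.4 kcal/mol. The class's own record, 70 steps computed alike: a median move of +7.0 kcal/mol, eight of ten from +5.5 kcal/mol to +8.9 kcal/mol: this step lies under the lower end of that span. For a next step of this class computed alike: add the class's median to the barrier at B3LYP-D3(BJ)/def2-SVP and allow for 1.9 kcal/mol: in eight of ten or more of these steps the sum lay that near the barrier at ωB97M-V/def2-TZVP. For this step too the sum came within the allowance: 14.0 kcal/mol, 1.6 kcal/mol from its barrier at ωB97M-V/def2-TZVP; that allowance is the span's longer side: a step can lie beyond the nearer end of the span and within the allowance; taken as it is, the barrier at B3LYP-D3(BJ)/def2-SVP misses that at ωB97M-V/def2-TZVP by 5.4 kcal/mol; this step is one of the 70 steps counted.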